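`[Rh+2:4]<-1<-2<-3<-4(<-[n:6]5n6ncc(-c7nc(ncc7)NC7CC7)c6ccc5-c5scc[cH:5]5)([O:3]C(=[O:2])C)<-[c-]5([c]1([c]2([c]3([c]54C)C)C)C)C`

The organic partner is a pyrazolopyridazine that sits on rhodium through N6, with a thiophene on the ring carbon next to N6 and a pyrimidine on the pyrazole side. That pyrimidine carries a cyclopropyl group through an amine nitrogen, and this whole arm takes no part in the bond changes. Here is the complex with this partner on it, before and after the step: `[Rh+2:4]<-1<-2<-3<-4(<-[n:6]5n6ncc(-c7nc(ncc7)NC7CC7)c6ccc5-c5scc[cH:5]5)([O:3]C(=[O:2])C)<-[c-]5([c]1([c]2([c]3([c]54C)C)C)C)C>>[Rh+2:4]<-1<-2<-3<-45(<-[n:6]6c(ccc7n6ncc7-c6nc(ncc6)NC6CC6)-c6[c:5]5ccs6)(<-[O:3]=C([OH:2])C)<-[c]5(C)[c]1(C)[c-]4(C)[c]3([c]52C)C`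

The drawing shows a metalation of an aromatic carbon by rhodium, with the proton passed to a bound carboxylate. An arrow in the drawing marks a ligand atom that lends electrons to the metal, and arrows from neighbouring carbons stand together for one side-on hold. Both energies and geometries were computed with OrbMol v2, a neural network potential. The ligands on Rh4 at the start include pentamethylcyclopentadienyl and acetate. The acetate holds Rh4 through O3, and O2 is its other oxygen, on the same carbon. H5 sits on C5, the thiophene carbon beside the one joined to the pyridazine ring. In the drawing Rh4-C5 and H5-O2 form while C5-H5 breaks. After the step, acetic acid holds Rh4 through O3, the former H5 sits on O2, and a chelate ring runs from Rh4 through N6 and the two linking carbons to C5. The whole holds a single positive charge, and the counterion was left out.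

The drawing leaves several things open. Does the metal reach C5 before the hydrogen goes? How far along is the hydrogen at the top of the barrier? Does it travel in a line from C5 to O2? Do N6 and O3 keep their hold on Rh4 throughout? And what does the step cost?

Start with the metal and the carbon. Rh4-C5 is 2.76 Å in the starting form, 2.24 Å at the top of the barrier and 2.05 Å in the final form. Now the hydrogen. C5-H5 passes from 1.08 Å in the starting form to 1.33 Å at the top of the barrier. H5-O2 runs from 1.32 Å at the top of the barrier to 0.98 Å in the final form. The angle C5-H5-O2 measures 166° at the top of the barrier. Then the two anchors. Rh4-N6 is 2.15 Å in the starting form, 2.13 Å at the top of the barrier and 2.12 Å in the final form. In the starting form Rh4-O3 is 2.05 Å, at the top of the barrier 2.10 Å, in the final form 2.18 Å. The angle N6-Rh4-C5 is 77° at the top of the barrier and 77° in the final form. At the top of the barrier the angle O3-Rh4-C5 comes to 99°.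

For the energies, a word on where they come from. OrbMol v2 imitates ωB97M-V/def2-TZVPD; a small network taught at that level on like steps corrected the electronic energies. Electronic energies include no zero-point energy, and a hydrogen moves in this step. Now the cost. The measure is gas-phase electronic energy, from the starting form. The step passes through a saddle point 10.0 kcal/mol above the start. The path was traced from a single starting conformer. The barrier is counted from the form with one free carboxylate arm, not from the chelate. The end lies 6.0 kcal/mol below the start. That leaves 16.0 kcal/mol for the reverse step.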